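`C[SiH:6](C)[CH2:2]/[CH:9]=[CH:8]/c1ccc(Br)cc1`

What does one group on C8 do to the barrier when a silicon atom moves from one end of a three-carbon chain to the other? Start with the structures, as you would at the board. Here is the 4-bromophenyl member: `C[SiH:6](C)[CH2:2]/[CH:9]=[CH:8]/c1ccc(Br)cc1>>C[SiH:6](C)[C@@H:8](c1ccc(Br)cc1)[CH:9]=[CH2:2]`. And here is the tert-butyl member: `CC(C)(C)/[CH:8]=[CH:9]/[CH2:2][SiH:6](C)C>>CC(C)(C)[C@H:8]([SiH:6](C)C)[CH:9]=[CH2:2]`. In each reactant, Si6 carries two methyl groups and a hydrogen, and it sits on the methylene carbon C2. C2 is joined to C9, and C9 is double-bonded to C8, the carbon that bears the varied group.

Now read off the changes. Si6-C8 forms, Si6-C2 breaks, C2-C9 rises to a double bond and C9-C8 drops to a single bond. Where does the varied group sit relative to all this? Directly on C8, an atom that gains a bond. That leaves you with some open questions. What happens to the barrier? Which of the two bonds to silicon differs between the members? And what happens at C2, at the other end of the chain?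

Take the energy question to begin with. Throughout, the level is ωB97M-V/def2-TZVP//B3LYP-D3(BJ)/def2-SVP in the gas phase and the energies are given in electronic energy, unless something else is named; a barrier is counted from the reactant at its lowest located minimum. How do the two members compare? The calculation finds that going from the tert-butyl member to the 4-bromophenyl member lowers the barrier in electronic energy above the reactant at its lowest located minimum at ωB97M-V/def2-TZVP//B3LYP-D3(BJ)/def2-SVP in the gas phase by 2.4 kcal/mol, from 49.9 kcal/mol to 47.5 kcal/mol.

Now look at each transition state, and for that you need one more convention: the bond orders are of Wiberg's kind, in the IAO basis and the charges are IAO charges, at B3LYP-D3(BJ)/def2-SVP. The group sits on C8. Begin, then, with Si6-C8, the bond that forms there. In the optimised structures, the two members are about the same in the share of its change in bond order that Si6-C8 has made, the charge on Si6 and the charge on C8, all at the transition state.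

Turn to Si6-C2, the bond that breaks. How far has it come? Computed for the pair, the share of its change in bond order that Si6-C2 has made at the transition state of the tert-butyl member, 74%, is smaller than that at the transition state of the 4-bromophenyl member, 82%. You can also set the two bonds to silicon against each other inside each member. For the first of the pair, Si6-C2 is further along than Si6-C8 at the transition state of the tert-butyl member. For the second, at the transition state of the 4-bromophenyl member, Si6-C8 is less advanced than Si6-C2. And where does each saddle point stand on its path? Here the transition state is central in both members.

Where does the step end? Compare the two sides of each reaction: the reaction energy in electronic energy between the separate, relaxed molecules of the two sides at ωB97M-V/def2-TZVP//B3LYP-D3(BJ)/def2-SVP in the gas phase for the tert-butyl member, 4.0 kcal/mol, and that for the 4-bromophenyl member, 3.7 kcal/mol, are about the same.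

That brings you back to C2, the atom that silicon is leaving. What charge does it carry? In the calculation, the charge on C2 at the transition state of the tert-butyl member, -0.49 e, is more negative than that at the transition state of the 4-bromophenyl member, -0.42 e. Does the charge on C2 go along with the barrier in this pair?

In this pair the lower barrier in electronic energy above the reactant at its lowest located minimum at ωB97M-V/def2-TZVP//B3LYP-D3(BJ)/def2-SVP in the gas phase goes with the less negative charge on C2 at the transition state.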